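The ring of four atoms in which the bonds change belongs to the saddle point of this step: `C[C@@:3](O)([O:6]O)[CH2:2][NH2:8]>>C[C@:3](O)([NH2:8])[CH2:2][O:6]O`. A carbon-nitrogen bond forms, a carbon-oxygen bond forms, a carbon-nitrogen bond breaks and a carbon-oxygen bond breaks: this step and the other members of its class, steps that start from one molecule, taken from two public data sets and computed anew, share this pattern of bonds. Membership goes by the changing bonds and by which of them share an atom, not by what else the molecule bears; the largest member has 9 non-hydrogen atoms. The reactant `C[C@:3](O)([CH2:2][NH2:8])[O:6]O` is an open chain of three carbons. C3, the middle carbon, bears a methyl group, a hydroxyl group, a hydroperoxy group through O6, and the methylene carbon C2. C2 in turn bears an amino group through N8. O6 is bonded to C3 and to the outer oxygen of the hydroperoxy group, and that outer oxygen carries a hydrogen. N8 is bonded to C2 and carries two hydrogens. At the saddle point the ring atoms stand in the order C3, O6, C2, N8, and each side of that ring is a bond that changes. C3-O6 breaks, C2-N8 breaks, C3-N8 forms and C2-O6 forms. In the product `C[C@@:3]([NH2:8])(O)[CH2:2][O:6]O`, C3 bears the amino group in place of the hydroperoxy group, and the methylene carbon C2 bears the hydroperoxy group through O6. Measured from the minimum at the reactant end of the path, the two barriers share one level, B3LYP-D3(BJ)/def2-SVP in the gas phase, which also gave geometries and harmonic frequencies; in this class one molecule passes through the saddle point. A barrier with zero-point energy is the electronic barrier plus the change in the energy that vibrations retain at absolute zero. This step's barrier is 85.9 kcal/mol in electronic energy and 82.2 kcal/mol with zero-point energy: a correction of -3.7 kcal/mol. Over 104 counted steps of the class: a median correction of -4.0 kcal/mol, -4.6 kcal/mol to -2.8 kcal/mol for four in five; this step's correction lies inside that range. An estimate for a further step of the class: its electronic barrier with 4.0 kcal/mol taken off, give or take 1.2 kcal/mol; at least four counted steps in five bear that out. Applied here the rule yields 81.9 kcal/mol, the calculation 82.2 kcal/mol; that leaves 0.3 kcal/mol, which is inside the margin.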